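`C[C:1]([N+](=O)[O-])=[CH2:9].Fc1cc(F)cc([C:5](=[O:7])[O:4][OH:2])c1>>C[C@:1]1([N+](=O)[O-])[CH2:9][O:2]1.Fc1cc(F)cc([C:5]([OH:7])=[O:4])c1`

`C[C:1](C)=[CH2:9].Fc1cc(F)cc([C:5](=[O:7])[O:4][OH:2])c1>>C[C:1]1(C)[CH2:9][O:2]1.Fc1cc(F)cc([C:5]([OH:7])=[O:4])c1`

The two reactions shown share their class: either one, taken from left to right as drawn, is an epoxidation of an alkene by a peracid (the Prilezhaev reaction).

One group separates the two reactions: the nitro member has a nitro group on C1 where the methyl member has a methyl group. Left-hand side, each member: an alkene and a peracid. The alkene carbons are C1 and C9. C9 is a methylene end, and C1 carries a methyl group and the changed group. The peracid is the same in both members: a difluorinated aryl ring bearing C5, with O7 as the carbonyl oxygen on C5, O4 also on C5, O2 joined to O4, and H2 on O2.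

Right-hand side, each member: an epoxide and a difluorinated carboxylic acid. An epoxide is a three-membered ring with one oxygen. Its ring atoms here are C1, C9 and O2. In the acid, the former H2 is bonded to O7.

New on the right, for both members: C9-O2, C1-O2 and H2-O7. Gone from the left: O2-O4 and O2-H2. C9-C1 drops to a single bond, C5-O7 drops to a single bond, and O4-C5 rises to a double bond.

The changed group sits directly on C1, one of the atoms whose bonds change, on both sides: on an alkene carbon at left, on a ring carbon at right. In the nitro member its nitrogen is bonded to C1; in the methyl member its carbon is. C5, O4, O7 and H2 belong to the other molecule on the right-hand side.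

Only the level changes; the reaction energies stay electronic and in the gas phase; one definition serves both members: right-hand side less left-hand side, taken between the separate, relaxed molecules of the two sides; lower means more negative or less positive, and a lower member is named only where the two differ by more than 1.0 kcal/mol; the same structures, those optimised at B3LYP-D3(BJ)/def2-SVP, are used at both levels.

The reaction energies at B3LYP-D3(BJ)/def2-SVP are -48.7 kcal/mol (the nitro member) and -50.5 kcal/mol (the methyl member), so that the methyl member lies 1.8 kcal/mol lower.

The nitro member's reaction energy at B3LYP-D3(BJ)/def2-TZVP amounts to -45.6 kcal/mol, the methyl member's to -47.8 kcal/mol, so that the methyl member lies 2.2 kcal/mol lower.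

The difference, the methyl member's reaction energy less the nitro member's, is itself a reaction energy: that of a formal exchange, the methyl member's reaction run forwards and the nitro member's run backwards.

On going from B3LYP-D3(BJ)/def2-SVP to B3LYP-D3(BJ)/def2-TZVP the reaction energy of the nitro member shifts by +3.1 kcal/mol, the one of the methyl member by +2.7 kcal/mol; the difference reads -1.8 kcal/mol at B3LYP-D3(BJ)/def2-SVP and -2.2 kcal/mol at B3LYP-D3(BJ)/def2-TZVP and so changes by 0.4 kcal/mol.

The count for this class covers 756 pairs built from 492 reactions: a reaction energy shifts by 2.8 kcal/mol in the median, a difference by 0.2 kcal/mol (sizes only); eight in ten differences change by 0.5 kcal/mol at most; of 418 pairs with a lower member at B3LYP-D3(BJ)/def2-SVP, that member is still the lower at B3LYP-D3(BJ)/def2-TZVP in 401, the other one in none, and the call is too close in 17; this pair is one of the pairs counted for the class.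

In the case of one more pair from this class, take the difference at B3LYP-D3(BJ)/def2-TZVP to be its value at B3LYP-D3(BJ)/def2-SVP: within 0.5 kcal/mol of that value eight times out of ten; the lower member stays the lower in 401 of 418 pairs that can be ranked; for a single reaction energy the median shift is 2.8 kcal/mol: at least twice a difference's 0.2 kcal/mol; the 0.5 kcal/mol reflects how the differences scatter, not how accurate either level is.

This pair: a change of 0.4 kcal/mol in the difference, within the 0.5 kcal/mol that covers eight pairs in ten; and the methyl member keeps the lower reaction energy from B3LYP-D3(BJ)/def2-SVP to B3LYP-D3(BJ)/def2-TZVP.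

How often such an estimate holds was counted on some computed cases of the class; for further cases it may hold less often.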